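I look at the drawing first: `C[Si](C)(C)C[C:7]1=[CH:5][C@@H:8]([SiH3:9])[CH:3]=[CH:1]1>>C[Si](C)(C)C[C:7]1=[CH:1][C@H:3]([SiH3:9])[CH:8]=[CH:5]1`. The ring has five carbons. C8 is the one saturated ring carbon, and it carries the silyl group through Si9, plus one hydrogen. Its ring neighbours are C5 and C3. C5 is double-bonded to C7. C7 carries the trimethylsilylmethyl group. C3 is double-bonded to C1, and C1 closes the ring onto C7.

Now the right-hand side. Si9 sits on C3 there, so Si9-C8 breaks and Si9-C3 forms. C8-C5 rises to a double bond, and so does C1-C7. C3-C1 drops to a single bond, and so does C7-C5. The substituent stays on C7 throughout. I have the bookkeeping settled.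

As drawn, from left to right, this step is a [1,5]-sigmatropic shift of a silyl group around a cyclopentadiene ring.

What should this cost? I start from the structures alone. The forecaster reasoned that a large silicon with a long and polarisable bond to carbon would bridge C8 and C3 cheaply. It expected the barrier to lie below that of the analogous hydrogen shift. The forecaster reasoned that both isomers would keep the alkyl group on an alkene carbon of the ring. It expected the two sides to differ slightly, with the product marginally above the reactant.

Time for numbers, and I fix the convention first. Energies are given in electronic energy at ωB97M-V/def2-TZVP//B3LYP-D3(BJ)/def2-SVP in the gas phase, unless something else is named, and a barrier is counted from the reactant at its lowest located minimum. The calculation gives a 13.8 kcal/mol barrier in electronic energy above the reactant at its lowest located minimum at ωB97M-V/def2-TZVP//B3LYP-D3(BJ)/def2-SVP in the gas phase. The blind forecast of 14.0 kcal/mol for the barrier in electronic energy above the reactant at its lowest located minimum at ωB97M-V/def2-TZVP//B3LYP-D3(BJ)/def2-SVP in the gas phase came out 0.2 kcal/mol too high, which counts as a hit.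

That is one number for this saddle point, and I go through the others one kind at a time. Zero-point energy is the vibrational energy a molecule keeps even in its lowest vibrational state. With that term included, I write down a 13.5 kcal/mol barrier in electronic energy with zero-point energy above the reactant at its lowest located minimum at ωB97M-V/def2-TZVP//B3LYP-D3(BJ)/def2-SVP in the gas phase. Enthalpy is next, and I note a 13.1 kcal/mol barrier in enthalpy above the reactant at its lowest located minimum at ωB97M-V/def2-TZVP//B3LYP-D3(BJ)/def2-SVP in the gas phase. Then free energy, where I take a 14.4 kcal/mol barrier in free energy (harmonic, 1 atm) above the reactant at its lowest located minimum at ωB97M-V/def2-TZVP//B3LYP-D3(BJ)/def2-SVP in the gas phase. For the low modes I use a 14.1 kcal/mol barrier in free energy (low modes after Grimme, 1 atm) above the reactant at its lowest located minimum at ωB97M-V/def2-TZVP//B3LYP-D3(BJ)/def2-SVP in the gas phase. The standard state comes last. Here I record a 14.4 kcal/mol barrier in free energy (harmonic, 1 M) above the reactant at its lowest located minimum at ωB97M-V/def2-TZVP//B3LYP-D3(BJ)/def2-SVP in the gas phase. Its partner is a 14.1 kcal/mol barrier in free energy (low modes after Grimme, 1 M) above the reactant at its lowest located minimum at ωB97M-V/def2-TZVP//B3LYP-D3(BJ)/def2-SVP in the gas phase.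

Now where the step leads. The path ends with a reaction energy of 0.0 kcal/mol in electronic energy between the minima at the two ends of the path at ωB97M-V/def2-TZVP//B3LYP-D3(BJ)/def2-SVP in the gas phase. The separate molecules show a reaction energy of 0.0 kcal/mol in electronic energy between the separate, relaxed molecules of the two sides at ωB97M-V/def2-TZVP//B3LYP-D3(BJ)/def2-SVP in the gas phase. I also note a reaction energy of 0.0 kcal/mol in electronic energy between the minima at the two ends of the path at B3LYP-D3(BJ)/def2-SVP in the gas phase. The blind forecast of 0.5 kcal/mol for the reaction energy in electronic energy between the separate, relaxed molecules of the two sides at ωB97M-V/def2-TZVP//B3LYP-D3(BJ)/def2-SVP in the gas phase came out 0.5 kcal/mol too high, which counts as a hit.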